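`N#CC[N:1]=[N+:5]=[N-:9].CO/[CH:8]=[CH:3]\C>>CO[C@H:8]1[N:9]=[N:5][N:1](CC#N)[C@H:3]1C`

`N#CC[N:1]=[N+:5]=[N-:9].C/[CH:3]=[CH:8]\C#N>>C[C@@H:3]1[N:1](CC#N)[N:5]=[N:9][C@@H:8]1C#N`

One class holds both reactions shown: taken from left to right as drawn, either one is a 1,3-dipolar cycloaddition of an azide to an alkene.

Both reactions use the same azide on the left-hand side: a chain of three nitrogens, N1, N5 and N9, with a cyanomethyl group on N1, a formal plus charge on N5 and a formal minus charge on N9. Its partner in both is an alkene with a double bond between C3 and C8 and a methyl group on C3. The right-hand side of each reaction is one molecule, a five-membered ring of N1, N5, N9, C8 and C3, with the formal charges gone. Two bonds are new on the right-hand side: N1-C3 and N9-C8. No link between two atoms is gone outright. C3-C8 drops to a single bond, and N1-N5 drops to a single bond. The one group that is changed sits on C8, an atom whose bonds change. In the methoxy member it is a methoxy group, joined to C8 through its oxygen. In the cyano member it is a cyano group, joined to C8 through its carbon. On the left-hand side that group stands on an alkene carbon; on the right-hand side it stands on a ring carbon bonded to N9 and C3.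

Neither kind of energy has structures of its own: structures and harmonic frequencies are those of B3LYP-D3(BJ)/def2-SVP; right-hand side less left-hand side, taken between the separate, relaxed molecules of the two sides: that is either member's reaction energy; the four reaction energies are computed at B3LYP-D3(BJ)/def2-SVP for the gas phase; lower means further towards the negative; at 1.0 kcal/mol or less apart, two reaction energies are too close to call; the zero-point-corrected energy of a molecule is its electronic energy together with what its harmonic vibrations hold at absolute zero.

In electronic energy the methoxy member shows a reaction energy of -31.5 kcal/mol, the cyano member one of -22.8 kcal/mol; the difference comes to 8.7 kcal/mol, and the lower value belongs to the methoxy member.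

The reaction energies in the zero-point-corrected energy are -27.1 kcal/mol (the methoxy member) and -18.8 kcal/mol (the cyano member); the methoxy member's reaction energy is the lower of the two, by 8.3 kcal/mol.

The cyano member's reaction energy less the methoxy member's equals the energy of an exchange on paper, in which the cyano member's reaction runs forwards and the methoxy member's backwards.

Between electronic energy and the zero-point-corrected energy the shifts in reaction energy are +4.4 kcal/mol for the methoxy member, +4.0 kcal/mol for the cyano member; the difference between the two changes by 0.4 kcal/mol, from +8.7 kcal/mol to +8.3 kcal/mol.

For this class the count runs over 490 pairs, which draw on 505 reactions: the median shift of a reaction energy is 4.1 kcal/mol in size, the median change of a difference 0.2 kcal/mol; eight in ten differences change by 0.4 kcal/mol or less; 350 pairs can be ranked in electronic energy, and in the zero-point-corrected energy the ranking is unchanged in 336, reversed in none and lost, as too close, in 14; that count includes this pair.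

For a pair of the class that was not counted, take the difference in the zero-point-corrected energy to be its value in electronic energy: within 0.4 kcal/mol of that value eight times out of ten; the lower member stays the lower in 336 of 350 pairs that can be ranked; for a single reaction energy the median shift is 4.1 kcal/mol, two times the difference's 0.2 kcal/mol or more; the 0.4 kcal/mol reflects how the differences scatter, not how accurate the harmonic treatment is.

For this pair the rule is off by 0.4 kcal/mol, a miss within the 0.4 kcal/mol that covers eight pairs in ten; in electronic energy as in the zero-point-corrected energy, the lower reaction energy belongs to the methoxy member.

How often such an estimate holds was counted on some computed cases of the class; for further cases it may hold less often.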